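Both paths start from the same two molecules, the diene `F/[CH:5]=[CH:8]/[CH:2]=[CH2:3]` and the alkyne `C[C:4]#[C:9]C#N`. What has to be known first is what the drawings fix by themselves. In the diene the fluorine stands on C5, and the chain runs from C5 through C8 and C2 to the methylene end C3. In the alkyne, C4 carries a methyl group and C9 carries the cyano group. Any product joining these two partners has a six-membered ring built from C3, C2, C8, C5, C4 and C9. In both drawn products C2-C8 rises to a double bond, while C3-C2 and C8-C5 each drop to a single bond. The bond between C4 and C9 is drawn triple at the start and double in both products. On both paths, the reacting atoms at the transition state form a ring of six atoms.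

The drawings leave one thing open: which end of the diene meets which end of the alkyne. The meta path is drawn as `F/[CH:5]=[CH:8]/[CH:2]=[CH2:3].C[C:4]#[C:9]C#N>>C[C:4]1=[C:9](C#N)[CH2:3][CH:2]=[CH:8][C@@H:5]1F`, and on it C3-C9 and C5-C4 form. The ortho path is drawn as `F/[CH:5]=[CH:8]/[CH:2]=[CH2:3].C[C:4]#[C:9]C#N>>C[C:4]1=[C:9](C#N)[C@@H:5](F)[CH:8]=[CH:2][CH2:3]1`, and on it C3-C4 and C5-C9 form. The carbon bearing fluorine thus ends up bonded to the methyl-bearing carbon on the meta path and to the cyano-bearing carbon on the ortho path.

A careful reader now needs answers to three questions. What do the two forming bonds look like at each transition state? How high is each barrier? And what, at the transition states, can be set side by side?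

Take the ortho path, and look at the optimised saddle point. There, C3-C4 at the ortho transition state, 2.16 Å, is shorter than C5-C9, 2.47 Å. The meta path gets the same check, and in its structure C5-C4 at the meta transition state, 2.24 Å, is shorter than C3-C9, 2.36 Å.

Distances alone give no height, and a fair comparison needs both paths under one convention. Unless something else is named, barriers are counted from the separated molecules and given in electronic energy, in the gas phase, at ωB97M-V/def2-TZVP//B3LYP-D3(BJ)/def2-SVP. In the calculation, going from the ortho path to the meta path lowers the barrier in electronic energy above the separated molecules at ωB97M-V/def2-TZVP//B3LYP-D3(BJ)/def2-SVP in the gas phase by 1.2 kcal/mol, from 23.0 kcal/mol to 21.8 kcal/mol. By these numbers, the meta path is favoured over the ortho path, of the paths computed.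

Is a gap of this kind already present between the two products? That has to be checked separately, and the answer comes from the energies of the complete reactions. For the two products, the reaction energy in electronic energy between the separate, relaxed molecules of the two sides at ωB97M-V/def2-TZVP//B3LYP-D3(BJ)/def2-SVP in the gas phase on the ortho path, -63.8 kcal/mol, and that on the meta path, -64.0 kcal/mol, are about the same.

Next come the saddle points themselves, and here the terms need defining before anything is read from them. By bond order is meant the Wiberg bond order in the IAO basis, by charge the IAO charge, at B3LYP-D3(BJ)/def2-SVP. As for the place of the saddle point on each path, the transition state is early in both paths.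

How is charge spread over the four carbons of the new bonds? The diene ends on the ortho path show -0.27 e on C3 at the ortho transition state and 0.19 e on C5. Its alkyne carbons show 0.03 e on C4 and -0.13 e on C9. The diene ends on the meta path show -0.25 e on C3 at the meta transition state and 0.17 e on C5. Its alkyne carbons show 0.02 e on C4 and -0.11 e on C9.

One check remains for the sceptic: how far does the gap between the barriers hang on the method? In the calculation, the barrier in electronic energy above the separated molecules at B3LYP-D3(BJ)/def2-SVP in the gas phase on the ortho path, 17.1 kcal/mol, and that on the meta path, 16.4 kcal/mol, are about the same.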